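What actually sits on the atoms that react? The step as drawn is `COc1ccc([C:9]([CH:1]=[CH2:2])=[CH2:3])cc1.N#C[C:8]#[CH:5]>>COc1ccc([C:9]2=[CH:1][CH2:2][C:8](C#N)=[CH:5][CH2:3]2)cc1`. C9 carries a phenyl ring with a methoxy group at the position opposite, and C9 is joined to both C1 and C3. C2 and C3 are methylene ends, with hydrogen as their only substituent. On the other partner, C8 bears the cyano group and C5 bears one hydrogen.

What has to change? Two bonds form, C2-C8 and C3-C5. C1-C9 rises to a double bond. C2-C1 drops to a single bond, and C9-C3 drops to a single bond. C8-C5 is drawn triple on the left and double on the right. The product holds a new ring of six carbons, with the aryl group on C9 and the cyano group on C8.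

The step drawn here, read from left to right, is a Diels-Alder reaction with an alkyne as the dienophile.

A drawing carries no energy, so what was optimised, and where? The saddle point and the minima on both sides were optimised at B3LYP-D3(BJ)/def2-SVP, and at the saddle point the reacting atoms form a ring of six atoms. How high is the pass at that level, and is the number a property of the step alone or of the level as well? The level is B3LYP-D3(BJ)/def2-SVP in the gas phase, the energies are given in electronic energy and a barrier is counted from the separated molecules, unless something else is named. The calculation places this step at a barrier that comes to 10.1 kcal/mol in electronic energy above the separated molecules at B3LYP-D3(BJ)/def2-SVP in the gas phase. Across the whole step it finds a reaction energy of -70.4 kcal/mol in electronic energy between the separate, relaxed molecules of the two sides at B3LYP-D3(BJ)/def2-SVP in the gas phase.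

Every other level is a single point on this same set of geometries. What comes of a change of functional on the same basis set? The step now shows a barrier that comes to 15.3 kcal/mol in electronic energy above the separated molecules at ωB97X-D/def2-SVP//B3LYP-D3(BJ)/def2-SVP in the gas phase, and the two sides stand at a reaction energy of -76.8 kcal/mol in electronic energy between the separate, relaxed molecules of the two sides at ωB97X-D/def2-SVP//B3LYP-D3(BJ)/def2-SVP in the gas phase. Measured against the starting level, going from B3LYP-D3(BJ)/def2-SVP to ωB97X-D/def2-SVP//B3LYP-D3(BJ)/def2-SVP, in electronic energy in the gas phase, raises the barrier, counted from the separated molecules, by 5.2 kcal/mol.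

And if the basis set changes too? A further single point yields a barrier that comes to 17.5 kcal/mol in electronic energy above the separated molecules at ωB97X-D/def2-TZVP//B3LYP-D3(BJ)/def2-SVP in the gas phase. For the two sides it yields a reaction energy of -70.3 kcal/mol in electronic energy between the separate, relaxed molecules of the two sides at ωB97X-D/def2-TZVP//B3LYP-D3(BJ)/def2-SVP in the gas phase. Against the level of the geometries, going from B3LYP-D3(BJ)/def2-SVP to ωB97X-D/def2-TZVP//B3LYP-D3(BJ)/def2-SVP, in electronic energy in the gas phase, raises the barrier, counted from the separated molecules, by 7.4 kcal/mol.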